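`O=c1o[cH:2][c:4](C(F)(F)F)[cH:6][cH:9]1.CO[C:7]#[C:1]C`

C9-C7 and C2-C1 are the two bonds to be made in `O=c1o[cH:2][c:4](C(F)(F)F)[cH:6][cH:9]1.CO[C:7]#[C:1]C>>CO[C:7]1=[C:1](C)[C@@H:2]2OC(=O)[C@H:9]1[CH:6]=[C:4]2C(F)(F)F`. As drawn, from left to right, this step is a Diels-Alder reaction of a 2-pyrone with an alkyne. The pyrone `O=c1[cH:9][cH:6][c:4](C(F)(F)F)[cH:2]o1` is a six-membered ring of five carbon atoms and one oxygen atom. Going round the ring from that oxygen, the atoms are C2, C4, C6, C9 and the unlabelled carbonyl carbon, which closes back onto the oxygen. As drawn, the ring holds two carbon-carbon double bonds, C4-C2 and C9-C6, linked through the single bond C6-C4, and these four carbon atoms make up the diene of the pyrone. The two ends of that diene differ in their neighbours. C2 bears a hydrogen and is bonded to the ring oxygen, whereas C9 bears a hydrogen and is bonded to the carbonyl carbon. Of the two inner atoms, C4 carries the trifluoromethyl group and C6 carries a hydrogen. The alkyne `C[C:1]#[C:7]OC` has its triple bond between C7 and C1, with a methoxy group on C7 and a methyl group on C1.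

The labels pair the atoms: C9 meets the methoxy-bearing C7, and C2 meets the methyl-bearing C1. C9-C7 forms and C2-C1 forms. Inside the former diene, C4-C2 drops to a single bond, C9-C6 drops to a single bond and C6-C4 rises to a double bond. In the former alkyne, C7-C1 drops to a double bond. Nothing is lost from either molecule in this step, and the ring oxygen and the carbonyl group stay in place, bonded as they were. The product `CO[C:7]1=[C:1](C)[C@@H:2]2OC(=O)[C@H:9]1[CH:6]=[C:4]2C(F)(F)F` is therefore bicyclic, with C2 and C9 as its bridgeheads. Three bridges of two atoms each connect them: the pair C1 and C7, the pair C4 and C6, and the lactone unit of oxygen and carbonyl carbon. Any two of these bridges, with the bridgeheads, form a six-membered ring. In the product the methyl group stands next to bridgehead C2 and the methoxy group next to bridgehead C9, while the trifluoromethyl group stays on C4, which is bonded to C2.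

A bond's progress is the share made of its change in Wiberg bond order from end to end of the path; the energies, electronic, in the gas phase, at B3LYP-D3(BJ)/def2-SVP, count from the complex of the two partners. This step's barrier is 24.8 kcal/mol and its reaction energy -34.7 kcal/mol. The saddle point in numbers: C9-C7 2.97 Å (bond order 0.12) and C2-C1 1.85 Å (bond order 0.55). At the saddle point the two forming bonds have come 34% of their way on the mean; its class, 234 steps computed alike, has a median of 33%, with eight of ten from 31% to 35%: this step lies at the upper edge of that span, within a point of its end. Cut in two at their median reaction energy, -32.0 kcal/mol, these steps part so: the more downhill half has its saddle points at a median of 32%, the other half at 34%: in this class the bonds have come less far at the saddle points of the more downhill steps; this step is of the more downhill half. Its class beside two others computed alike, in the order of their median reaction energies; each gives that median and the median of how far the bonds have come at the saddle points: a 1,3-dipolar cycloaddition of a sulfine (a thiocarbonyl oxide) to an alkyne, 656 steps: -56.8 kcal/mol, 30%; this step's class, 234 steps: -32.0 kcal/mol, 33%; a loss of carbon dioxide from a 1,3,4-oxathiazol-2-one to a nitrile sulfide, 210 steps: +8.4 kcal/mol, 62%. In this step's class the bonds have come within 2 points of the class's median in eight of ten or more of the steps: so much to allow for on a next step of the class; less far the more downhill that next step is. At the more reliable ωB97M-V/def2-TZVP the median reaction energy for the 1,3-dipolar cycloaddition of a sulfine to an alkyne would be about -49 kcal/mol in place of -56.8 kcal/mol. At ωB97M-V/def2-TZVP the median reaction energy for the loss of carbon dioxide from a 1,3,4-oxathiazol-2-one to a nitrile sulfide would be about +17 kcal/mol in place of +8.4 kcal/mol.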